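In `O=[C:4]=[C:6](c1ccco1)/[CH:5]=[CH:8]\[CH:3]=[CH2:9]>>O=[C:4]1[CH2:9][CH:3]=[CH:8][CH:5]=[C:6]1c1ccco1` one bond has to be made, C4-C9, and none has to be broken outright. Everything else is bookkeeping among the double bonds.

Read the starting material along its chain. C4 carries the oxygen and is double-bonded to C6, and that pair is the ketene unit. C6 also carries the furan ring and a single bond to C5. C5-C8 is a double bond, C8-C3 is a single bond, and C3-C9 is a double bond that ends in a methylene group at C9. The C5-C8 double bond is drawn cis, so C6 and C3 stand on the same side of it. The two ends of this six-carbon run are C4 and C9, and joining them closes a six-membered ring.

Now the double bonds have to be rearranged. C4-C6, C5-C8 and C3-C9 each drop to a single bond, while C6-C5 and C8-C3 each rise to a double bond. I check that by counting carbon-carbon double bonds: three on the left, two on the right, and the third has become the new single bond C4-C9. No hydrogen moves. C9 keeps its two hydrogens and becomes the one saturated carbon of the ring, sitting between C4 and C3. C4 keeps its oxygen as a ring ketone and goes from two neighbours to three. The furan ring stays on C6, now the ring carbon next to the carbonyl, and none of its bonds stands among those that change.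

How high is the barrier to closing that ring?

Each number in a solvent rests on single points at the gas-phase geometries, in electronic energy at B3LYP-D3(BJ)/def2-SVP, and is set against the gas phase; the barrier is counted from the minimum at the reactant end of the path; up to 0.5 kcal/mol counts as about the same. In the calculation, closing C4-C9 comes with a barrier of 6.2 kcal/mol in the gas phase. The bond in question joins the carbonyl carbon C4 to the methylene end C9. The conductor-like model lowers the barrier by 1.1 kcal/mol in acetonitrile and lowers it by 0.6 kcal/mol in toluene. SMD lowers the barrier by 1.3 kcal/mol in acetonitrile and lowers it by 0.7 kcal/mol in toluene. Which of the two continuum models is used, the conductor-like one or SMD, moves the barrier by no more than 0.5 kcal/mol for either solvent. The charges are IAO charges. The labelled atoms are the carbons of the product's ring, C3, C4, C5, C6, C8 and C9: C4-C9 forms between two of them, C6-C5 and C8-C3 rise to double bonds, and C4-C6, C5-C8 and C3-C9 drop to single bonds. Signs aside, the labelled atoms bear 0.11 e less charge at the transition state than at the reactant end of the path. In every 100 steps computed alike whose labelled atoms bear over 0.10 e less charge, signs aside, at the transition state, acetonitrile in the conductor-like model lowers the barrier in 31, raises it in 33 and leaves it about the same in 36: this step belongs to the 31 with the lower barrier; in SMD acetonitrile lowers this step's barrier.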